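`Br[C:8]#[N+:1][O-:3].C[C@H](Br)[CH:6]=[O:5]`

Which bonds have to be made and broken among C8, N1, O3, O5 and C6 in `Br[C:8]#[N+:1][O-:3].C[C@H](Br)[CH:6]=[O:5]>>C[C@H](Br)[C@H:6]1[O:3][N:1]=[C:8](Br)[O:5]1`?

The step drawn here, read from left to right, is a 1,3-dipolar cycloaddition of a nitrile oxide to a carbonyl group.

What are the two molecules? The nitrile oxide, `Br[C:8]#[N+:1][O-:3]`, is a short unbranched chain: a bromine on C8, a triple bond from C8 to N1, and a single bond from N1 to O3. N1 carries the formal positive charge and O3 the formal negative one.

The carbonyl partner, `C[C@H](Br)[CH:6]=[O:5]`, is an aldehyde. C6 is its carbonyl carbon and O5 the carbonyl oxygen. Beyond O5, C6 bears a hydrogen and a stereocentre, and that stereocentre carries a bromine, a methyl group and a hydrogen.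

Which bonds are made? Two new bonds join the molecules: C8-O5 forms, and O3-C6 forms. The bromine-bearing end of the chain bonds to the carbonyl oxygen, and the oxygen end of the chain bonds to the carbonyl carbon.

What gives way to make room for them? O5-C6 drops to a single bond, and C8-N1 drops from a triple to a double bond. As drawn, no bond breaks outright: each atom stays attached to the neighbours it had.

What is new in the product, `C[C@H](Br)[C@H:6]1[O:3][N:1]=[C:8](Br)[O:5]1`? It has a five-membered ring of O3, N1, C8, O5 and C6, and the formal charges are gone. C8 keeps its bromine, and C6 is now a stereocentre bearing a hydrogen, both ring oxygens and the bromine-bearing side chain.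

Electronic energies in the gas phase, barriers from the separated molecules; both levels on geometries from B3LYP-D3(BJ)/def2-SVP.

This step's barrier is 12.7 kcal/mol at M06-2X/def2-TZVP and 9.3 kcal/mol at ωB97M-V/def2-TZVP: it moves by -3.4 kcal/mol.

That move has a median of -3.3 kcal/mol in its class (42 steps computed alike) and runs from -3.6 kcal/mol to -2.8 kcal/mol in eight of ten: this step lies inside that span.

A next step of this class computed alike: its barrier at M06-2X/def2-TZVP plus the class's median, give or take 0.5 kcal/mol, is what to expect at ωB97M-V/def2-TZVP: it held in eight of ten or more of these steps.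

For this step too the sum came within the allowance: 9.4 kcal/mol, 0.1 kcal/mol from its barrier at ωB97M-V/def2-TZVP; without the median added the miss is 3.4 kcal/mol; this step is one of the 42 steps counted.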